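What sits on the reacting atoms of the two molecules on the left? In `C/[CH:6]=[N+:3](/C)[O-:2]`, C6 carries a methyl group and one hydrogen and is double-bonded to N3. N3 carries a second methyl group and O2, with a formal positive charge on N3 and a formal negative charge on O2. In `N#C[C:5](C#N)=[CH2:8]`, C5 carries two cyano groups and is double-bonded to C8, a methylene end.

What stands on the right? The product is `C[C@H:6]1[N:3](C)[O:2][C:5](C#N)(C#N)[CH2:8]1`. As drawn, from left to right, this step is a 1,3-dipolar cycloaddition of a nitrone to an alkene.

Which bonds are new? Two bonds form. The new bond C6-C8 joins the methylene end to the carbon that bears the methyl group, and the new bond O2-C5 joins the oxygen to the carbon that bears both cyano groups. They close a five-membered ring of C6, N3, O2, C5 and C8.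

Which bonds are gone? No atom leaves its partner. C6-N3 drops to a single bond, and C8-C5 drops to a single bond.

What else differs in the drawing? The formal charges on N3 and O2 are gone. C6 now bears four different groups and is drawn with a defined configuration.

All energies are electronic energies in the gas phase; only the level of the energy changes: the geometries are those of B3LYP-D3(BJ)/def2-SVP; by reaction energy is meant the difference between the separate, relaxed molecules of the two sides. This step's reaction energy is -15.4 kcal/mol at B3LYP/def2-SVP and -21.9 kcal/mol at B3LYP-D3(BJ)/def2-SVP: a shift of -6.5 kcal/mol. For this class (482 counted steps), the shift has a median of -7.4 kcal/mol, eight of ten from -9.0 kcal/mol to -6.1 kcal/mol; among those counted, this step lies inside that span. On a further step of the class, the class's rule gives its reaction energy at B3LYP-D3(BJ)/def2-SVP as the one at B3LYP/def2-SVP less 7.4 kcal/mol, allowing 1.6 kcal/mol, that span's farthest reach from its median; the margin tells how well the one level can stand in for the other in this class, not how accurate either is. For this step the rule yields -15.4 kcal/mol less 7.4 kcal/mol, that is -22.8 kcal/mol; the calculation at B3LYP-D3(BJ)/def2-SVP has -21.9 kcal/mol, 0.9 kcal/mol away, inside the margin.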